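The bonds to make and break are read from `CC(=O)[C:2]#[N+:4][O-:3].CN(C)C(=O)[C:1]#[CH:8]>>CC(=O)[c:2]1[n:4][o:3][c:1](C(=O)N(C)C)[cH:8]1`: C2-C8 and O3-C1 form, and no bond breaks. As drawn, from left to right, this step is a 1,3-dipolar cycloaddition of a nitrile oxide to an alkyne. The nitrile oxide is a chain of three atoms, C2, N4 and O3. C2 is triply bonded to N4, and N4 is singly bonded to O3; N4 carries the formal positive charge and O3 the formal negative charge. The substituent on this chain is an acetyl group, attached to C2 through its carbonyl carbon, and C2 bears no hydrogen. The alkyne has its triple bond between C1 and C8. C8 is the terminal carbon and bears one hydrogen. C1 bears a dimethylamide group, attached through the amide carbonyl carbon, with two methyl groups on the amide nitrogen. The partners meet end to end: C2, one end of the chain, pairs with the terminal carbon C8, and O3, the other end, pairs with C1, the carbon bearing the amide. At the saddle point the reacting atoms C2, N4, O3, C1 and C8 form a ring of five atoms. The acetyl group and the dimethylamide group stand outside the bonds that change. C2-N4 and C8-C1, drawn as triple bonds in the reactants, each become a bond of the new ring, and N4-O3 stands in that ring as well. The product is an isoxazole, a five-membered ring with neighbouring nitrogen and oxygen and no formal charges; C2 now bears the acetyl group and C1 the dimethylamide group next to O3, and C8 keeps its hydrogen between them. Geometries from B3LYP-D3(BJ)/def2-SVP; on them electronic energies in the gas phase, barriers from the separated molecules. From B3LYP/def2-SVP to B3LYP-D3(BJ)/def2-SVP this step's barrier goes from 9.3 kcal/mol to 3.2 kcal/mol: by -6.1 kcal/mol. Among the 111 steps of its class computed alike the median move is -6.8 kcal/mol; between -8.5 kcal/mol and -5.2 kcal/mol lie eight of ten: this step lies inside that span. What to allow for on a next step of this class computed alike: 1.7 kcal/mol around the barrier at B3LYP/def2-SVP with the class's median added, as in eight of ten or more of these steps. On this step itself 9.3 kcal/mol with the median added gives 2.5 kcal/mol, 0.7 kcal/mol from the 3.2 kcal/mol at B3LYP-D3(BJ)/def2-SVP: within that allowance; taken as it is, the barrier at B3LYP/def2-SVP misses that at B3LYP-D3(BJ)/def2-SVP by 6.1 kcal/mol; this step is itself among the 111 steps counted.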